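Let me read the drawing first. The ethyl member is `CC[CH:6]=[N+:2]=[N-:9].FC(F)[C:3]#[CH:7]>>CC[C@H:6]1[N:2]=[N:9][C:3](C(F)F)=[CH:7]1`. The ethyl group sits on C6, the carbon end of the diazo unit. The hydrogen member differs at that one place: `[CH2:6]=[N+:2]=[N-:9]` carries a hydrogen on C6 where the ethyl group stood. The partner is the same in both, `FC(F)[C:3]#[CH:7]`. Its difluoromethyl group sits on C3, and C7 is the terminal alkyne carbon with its hydrogen. Two bonds form: C6-C7 and N9-C3. C6-N2 drops to a single bond. C7-C3 ends as a double bond. C6, N2, N9, C3 and C7 close into a ring of five atoms. In the ethyl product C6 carries the ethyl group, a hydrogen, N2 and C7. The group I vary stands directly on an atom that takes on a new bond.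

What would one expect from that? The forecaster reasoned that the difluoromethyl group would make the alkyne electron poor. It expected the dipole to donate into the alkyne. It argued that an alkyl group on C6 would raise the filled frontier orbital of the dipole and strengthen that interaction. It also expected some repulsion at C6, but it judged that penalty to be small. The forecaster concluded that the electronic effect should outweigh it. It guessed that the ethyl member would have the lower barrier, and it guessed a definite size for the gap.

Unless something else is named, barriers are counted from the separated molecules and given in electronic energy, in the gas phase, at ωB97M-V/def2-TZVP//B3LYP-D3(BJ)/def2-SVP. On the direction, the blind forecast that the ethyl member would have the lower barrier holds: the barrier in electronic energy above the separated molecules at ωB97M-V/def2-TZVP//B3LYP-D3(BJ)/def2-SVP in the gas phase for the ethyl member, 10.0 kcal/mol, is lower than that for the hydrogen member, 12.8 kcal/mol. The blind forecast of 2.0 kcal/mol for the gap by which the ethyl member would lie below the other, both barriers taken in electronic energy above the separated molecules at ωB97M-V/def2-TZVP//B3LYP-D3(BJ)/def2-SVP in the gas phase, came out 0.8 kcal/mol too small, which counts as a hit. I set the change down as one figure: the barrier in electronic energy above the separated molecules at ωB97M-V/def2-TZVP//B3LYP-D3(BJ)/def2-SVP in the gas phase of the ethyl member lies 2.8 kcal/mol below that of the hydrogen member.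

Now the two transition states. I commit to a plan: C6-C7 at the varied carbon, then N9-C3 at the nitrogen end, then how evenly the two change. The bond orders are of Wiberg's kind, in the IAO basis, at B3LYP-D3(BJ)/def2-SVP. Looking at both saddle points, the two members are about the same in the mean share of their change in bond order that the two forming bonds have made, the share of its change in bond order that C6-C7 has made, the share of its change in bond order that N9-C3 has made and the synchronicity, all at the transition state. The transition state is early in both members.

I move on to where the step ends, the ring itself. At that end, the reaction energy in electronic energy between the separate, relaxed molecules of the two sides at ωB97M-V/def2-TZVP//B3LYP-D3(BJ)/def2-SVP in the gas phase for the ethyl member, -62.7 kcal/mol, is lower than that for the hydrogen member, -60.7 kcal/mol.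

One check remains, on the level used for the geometries. The barrier in electronic energy above the separated molecules at B3LYP-D3(BJ)/def2-SVP in the gas phase for the hydrogen member, 9.6 kcal/mol, is higher than that for the ethyl member, 6.9 kcal/mol.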